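The forecaster saw the drawn structures, the list of bonds that change, and the level and medium that were asked for; it saw no computed energy, length or bond order. The reactant `C1CC1[C:6](=[CH2:5])[CH2:4][CH2:2][C:9](C1CC1)=[CH2:7]` is a chain of six reacting carbon atoms. C5 is doubly bonded to C6, C6 is joined to C4, C4 to C2, C2 to C9, and C9 is doubly bonded to C7. C6 and C9 each carry a cyclopropyl group. In the step C4-C2 breaks and C5-C7 forms. C6-C4 rises to a double bond and C2-C9 rises to a double bond. C5-C6 drops to a single bond and C9-C7 drops to a single bond. The product `C=C(CCC(=C)C1CC1)C1CC1` is the same compound as the reactant.

From this identity the forecaster reasoned that the path would be symmetric about its midpoint. It expected the transition state to lie at that midpoint, with the breaking and the forming bond of equal length. The forecaster pictured the saddle point as two allyl fragments facing each other, and mistook C6 and C9 for their radical-like centres, which in an allyl radical are the end carbons, not the middle one. On that mistaken premise, the cyclopropyl groups were thought to stabilise such centres by conjugation of their ring bonds with the developing allylic system. The forecaster argued that this would stabilise both fragments more at the transition state than in the ground state, so the barrier should come out below that of the unsubstituted diene. It reasoned further that the same stabilisation would push the two fragments apart, so that both interallylic distances should be stretched beyond those of the parent; this runs the usual rule backwards, as radical-stabilising groups on the middle carbons tend to draw the fragments together.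

In the calculation the reacting atoms form a ring of six atoms in a chair shape, and the saddle point has a single imaginary frequency of 498i cm-1. The bond that opens starts from C4-C2 at 1.54 Å at the reactant end of the path. The optimised saddle point has C4-C2 at 1.82 Å at the transition state. The forecast of 2.15 Å for C4-C2 was 0.33 Å too long. The bond that closes appears there as C5-C7 at 1.85 Å. On this second distance, the forecast of 2.15 Å for C5-C7 was 0.30 Å too long.

How far the bonding has changed at that geometry is a matter of bond orders; charges are IAO charges and bond orders are Wiberg bond orders in the IAO basis, at B3LYP-D3(BJ)/def2-SVP. The two bonds across the ring appear as C5-C7 with a bond order of 0.63 at the transition state and C4-C2 with a bond order of 0.65. Within the allyl parts stand C6-C4 with a bond order of 1.29 and C5-C6 with a bond order of 1.31. As a measure of progress, the two forming and breaking bonds have made 50% of their change in bond order on average. The blind forecast that the transition state would be central holds: this is a central transition state.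

The height of the saddle point remains. For the energies, the level is ωB97M-V/def2-TZVP//B3LYP-D3(BJ)/def2-SVP in the gas phase and the energies are given in electronic energy, unless something else is named; a barrier is counted from the minimum at the reactant end of the path. The ends of the path are separated by a 1.9 kcal/mol reaction energy in electronic energy between the minima at the two ends of the path at ωB97M-V/def2-TZVP//B3LYP-D3(BJ)/def2-SVP in the gas phase. The geometry level itself yields a 32.4 kcal/mol barrier in electronic energy above the minimum at the reactant end of the path at B3LYP-D3(BJ)/def2-SVP in the gas phase. The climb then comes out as a 37.4 kcal/mol barrier in electronic energy above the minimum at the reactant end of the path at ωB97M-V/def2-TZVP//B3LYP-D3(BJ)/def2-SVP in the gas phase. The blind forecast of 29.0 kcal/mol for the barrier in electronic energy above the minimum at the reactant end of the path at ωB97M-V/def2-TZVP//B3LYP-D3(BJ)/def2-SVP in the gas phase was 8.4 kcal/mol too low.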